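Look at what sits on the reacting atoms in `C[C:9](Cl)=[C:2]=O.O=[C:5]=[CH:8]Br>>C[C@:9]1(Cl)[C:2](=O)[C@H:8](Br)[C:5]1=O`. As drawn, from left to right, this step is a [2+2] cycloaddition of two ketenes to a cyclobutane-1,3-dione. What are the two molecules? In the chlorine-bearing ketene, C9 carries a methyl group and a chlorine atom and is double-bonded to C2, the carbon that also bears the oxygen. In the bromine-bearing ketene, C8 carries a hydrogen atom and a bromine atom and is double-bonded to C5, which also bears an oxygen. Which bonds change? C9 joins C5 and C2 joins C8, so two new carbon-carbon bonds form. C9-C2 drops to a single bond, and so does C8-C5. The product is a four-membered carbon ring in which C2 and C5 are ketone carbons facing each other across the ring.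

Barriers from the separated molecules, in electronic energy, in the gas phase, on geometries optimised at B3LYP-D3(BJ)/def2-SVP. At B3LYP/def2-SVP this step's barrier is 15.4 kcal/mol, at B3LYP-D3(BJ)/def2-SVP 8.9 kcal/mol: a move by -6.5 kcal/mol. Its class, 50 steps computed alike, has a median of -6.7 kcal/mol for that change, with eight of ten from -8.0 kcal/mol to -5.1 kcal/mol: this step lies inside that span. For a next step of this class computed alike, add the class's median to its barrier at B3LYP/def2-SVP and allow 1.6 kcal/mol either way for the barrier at B3LYP-D3(BJ)/def2-SVP: the sum lay that near in eight of ten or more of the steps counted. With nothing added this step's barriers at B3LYP/def2-SVP and at B3LYP-D3(BJ)/def2-SVP lie 6.5 kcal/mol apart; once the median is added the distance is 0.2 kcal/mol (the sum: 8.7 kcal/mol): within the allowance. This step belongs to the 50 steps counted.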